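Look first at the drawn reaction: `c1c(/C(=N/[H])N)ccc(c1)N[C@@H](c1cc(O[C@H]2COCC2)cc(c1)[C:5]#[CH:2])C(=O)O.[N:1](=[N+:3]=[N-:7])C1CCCCC1>>OC([C@H](c1cc(cc(c1)-[c:5]1[cH:2][n:7][n:3][n:1]1C1CCCCC1)O[C@H]1COCC1)Nc1ccc(cc1)/C(=N/[H])N)=O`. On the left you have two molecules. The substrate carries a terminal alkyne, with C5 bonded to the benzene ring and C2 bearing one hydrogen. The cyclohexyl azide has N1 bonded to the cyclohexyl ring, N3 in the middle and N7 as the terminal nitrogen. What changes on the right? C2-N7 forms, C5-N1 forms, and these five atoms now belong to the triazole ring.

In kind, the step is a cycloaddition of an azide to a terminal alkyne that gives the 1,5-triazole.

What can you reason from the structures? The forecaster saw the structures, the bonds that change, the method and the questions, but no number. Take the barrier first. The forecaster reasoned that bending the azide and the alkyne away from linearity would be the main cost. It thought that early bond formation would repay this only in part. It judged that neither partner was strongly activated. The forecaster reasoned that the aryl ring was only mildly conjugating and that its meta substituents would do little. It judged the cyclohexyl azide to be an ordinary alkyl azide. The forecaster expected the cyclohexyl group beside the aryl ring to cost something and to twist that ring out of conjugation. It expected this to push the barrier up slightly.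

And the two new bonds? The forecaster reasoned that N7 was the unencumbered end of the dipole and that C2 carried only hydrogen. It expected C2-N7 to be the shorter of the two at the transition state. The forecaster thought C5-N1 would be the longer one. It reasoned that this bond joined two substituted centres and that the aryl group on C5 could carry developing charge.

Now to the calculation. OrbMol v2 (a neural network potential) supplied both geometries and energies. The potential imitates ωB97M-V with def2-TZVPD. Energies and geometries both include a correction from a small network trained on like steps at the potential's target DFT level. Gas-phase electronic energy is meant, measured from the complex of the two partners.

How high is the climb? The calculation gives an activation barrier of 23.7 kcal/mol. The blind forecast of 24.0 kcal/mol for the barrier lay 0.3 kcal/mol too high. Just one starting conformer and arrangement of the partners was followed.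

What about the two sides of the step? Next comes a reaction energy of -67.4 kcal/mol, between the two end minima.

Now look inside the saddle point. Charges and Wiberg bond orders are those of GFN2-xTB. The alkyne and the azide appear there with C2-C5 with a bond order of 2.53 at the transition state, N1-N3 with a bond order of 1.48 and N3-N7 with a bond order of 2.05. For the new bonds, the same structure has C2-N7 with a bond order of 0.30 and C5-N1 with a bond order of 0.23.

And the distances you were asked to estimate? The optimised structure has C2-N7 at 2.12 Å at the transition state. The forecast of 2.00 Å for C2-N7 came out 0.12 Å too short. The other new bond appears as C5-N1 at 2.14 Å at the transition state. The forecast of 2.30 Å for C5-N1 proved 0.16 Å too long.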